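What could the forecaster see, and what not? It saw no energy, no distance and no bond order. It had the drawn structures and the list of bonds that change, along with the level and the medium.

The drawn step is `C=[C:2](/[C:7](C)=[CH:9]\O)[CH:4](C)[CH3:3]>>C[CH:4]=[CH2:3].C=[C:2]=[C:7](C)[CH2:9]O`. C2 carries a methylene end by a double bond and is joined to C7 and to C4. C7 bears a methyl group and a double bond to C9, and C9 bears the hydroxyl group. C4 bears one methyl group and also C3, a second methyl carbon that holds H3. The list says what must happen: C9-H3 forms, C3-H3 breaks and C4-C2 breaks, while C4-C3 rises to a double bond, C2-C7 rises to a double bond and C7-C9 drops to a single bond. At the transition state the reacting atoms form a ring of six atoms. Propene leaves, and an allene carrying a hydroxymethyl group remains.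

From these structures the forecaster reasoned that an unactivated carbon-carbon single bond would have to break with nothing gained to drive the step. It thought the allene would be a less stable pi system than the starting conjugated diene. The enol at C7-C9 would be sacrificed as well, so the step should be endothermic. The hydrogen should reach C9 with no special polarization to help the transfer. The forecaster concluded that forming an allene would put the barrier above that of ordinary hydrocarbon cleavages of this kind. Because the step should be endothermic, the forecaster expected a late transition state. C3-H3 should be well extended there, and C4-C2 should be largely severed. C9-H3 should already be fairly short and not far from its final length. The migrating hydrogen should therefore stand closer to C9 than to C3.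

Any number on the cost needs a convention. The level is ωB97M-V/def2-TZVP//B3LYP-D3(BJ)/def2-SVP in the gas phase and the energies are given in electronic energy, unless something else is named; a barrier is counted from the minimum at the reactant end of the path.

Is there one saddle point on the way, and is it a real one? The optimised structure has a single imaginary frequency of 973i cm-1, and the path has a single stage. What moves along that mode? Of the stretching of the three forming and breaking bonds in the imaginary mode, C3-H3 makes up 56%, and of the stretching of the three forming and breaking bonds in the imaginary mode, C9-H3 makes up 40%. The skeleton bond has its share as well: of the stretching of the three forming and breaking bonds in the imaginary mode, C4-C2 makes up 5%.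

How high is the climb? The calculation gives a 73.4 kcal/mol barrier in electronic energy above the minimum at the reactant end of the path at ωB97M-V/def2-TZVP//B3LYP-D3(BJ)/def2-SVP in the gas phase. The blind forecast of 49.0 kcal/mol for the barrier in electronic energy above the minimum at the reactant end of the path at ωB97M-V/def2-TZVP//B3LYP-D3(BJ)/def2-SVP in the gas phase was 24.4 kcal/mol too low.

What does the completed step cost? The computed answer is a reaction energy of 36.5 kcal/mol in electronic energy between the minima at the two ends of the path at ωB97M-V/def2-TZVP//B3LYP-D3(BJ)/def2-SVP in the gas phase.

Where does the migrating hydrogen stand at the saddle point? It starts out on C3, with a C3-H3 distance of 1.10 Å at the reactant end of the path, and the optimised geometry has a C3-H3 distance of 1.51 Å at the transition state. The forecast of 1.45 Å for C3-H3 was 0.06 Å too short, which counts as a hit.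

The new bond stands at a C9-H3 distance of 1.11 Å at the product end of the path, set beside a C9-H3 distance of 1.29 Å at the transition state. The forecast of 1.32 Å for C9-H3 was 0.03 Å too long, which counts as a hit.

Which carbon holds the hydrogen nearer? C3-H3 at the transition state, 1.51 Å, is longer than C9-H3, 1.29 Å.

The skeleton bond comes next, with a C4-C2 distance of 1.52 Å at the reactant end of the path and a C4-C2 distance of 2.14 Å at the transition state.

Next the bonding itself needs a measure. The bond orders are of Wiberg's kind, in the IAO basis and the charges are IAO charges, at B3LYP-D3(BJ)/def2-SVP. The three bonds that form or break show a C9-H3 bond order of 0.56 at the transition state, a C3-H3 bond order of 0.35 and a C4-C2 bond order of 0.41. The remaining framework shows a C4-C3 bond order of 1.45, a C2-C7 bond order of 1.46 and a C7-C9 bond order of 1.23.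

How far has each bond travelled? On the hydrogen's two bonds, C9-H3 has covered 60% of the way to its product bond order, and C3-H3 has covered 63% of the way to its product bond order. For the skeleton, C4-C2 has covered 59% of the way to its product bond order. The three forming and breaking bonds have made 61% of their change in bond order on average, and the computed structure has a synchronicity of 0.98 at the transition state.

As to the look of the saddle point, the blind forecast that the transition state would be late holds: the transition state is late.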